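`C[C@H:4]1[CH:1]=[C:2](c2ccccc2)[CH2:6][S:3]1(=O)=O>>C/[CH:4]=[CH:1]/[C:2](c1ccccc1)=[CH2:6].O=[S:3]=O`

`CC(=O)[C:2]1=[CH:1][C@H:4](C)[S:3](=O)(=O)[CH2:6]1>>CC(=O)[C:2](/[CH:1]=[CH:4]/C)=[CH2:6].O=[S:3]=O`

The pair shown is made of two reactions of a single class: from left to right as drawn, a cheletropic loss of sulfur dioxide from a 3-sulfolene to a diene each time.

The one change between the two structures is the group on C2: the phenyl member has a phenyl group there, the acetyl member an acetyl group. On the left-hand side of each reaction stands one molecule, a five-membered ring made up of S3, C4, C1, C2 and C6, with two oxygens on S3. On the right-hand side stand two molecules, an open-chain diene and sulfur dioxide. The bond changes are the same in both members. C4-S3 breaks and C6-S3 breaks, which leaves S3 with its two oxygens as the sulfur dioxide. Among the carbons, C4-C1 rises to a double bond, C2-C6 rises to a double bond, and C1-C2 drops to a single bond. The four carbons C4, C1, C2 and C6 form the chain of the diene on the right-hand side. The changed group stands directly on an atom whose bonds change, on both sides: C2 is a ring carbon on the left-hand side and an inner carbon of the diene on the right-hand side. On the left-hand side one atom, C6, lies between C2 and S3.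

One definition serves both members: right-hand side less left-hand side, taken between the separate, relaxed molecules of the two sides; reactants and products keep the structures optimised at B3LYP-D3(BJ)/def2-SVP, at whichever level their energy is computed; a difference of 1.0 kcal/mol or less is too close to call; above that, the lower reaction energy is the more negative or less positive one; what is compared throughout is the electronic reaction energy in the gas phase.

For the reaction energy at M06-2X/def2-TZVP the calculation returns 18.2 kcal/mol for the phenyl member and 19.4 kcal/mol for the acetyl member; the phenyl member's reaction energy is the lower of the two, by 1.2 kcal/mol.

At ωB97M-V/def2-TZVP, 18.5 kcal/mol is computed as the reaction energy of the phenyl member, 20.2 kcal/mol as that of the acetyl member; the difference comes to 1.7 kcal/mol, and the lower value belongs to the phenyl member.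

The acetyl member's reaction energy less the phenyl member's equals the energy of an exchange on paper, in which the acetyl member's reaction runs forwards and the phenyl member's backwards.

The phenyl member's reaction energy shifts by +0.3 kcal/mol between M06-2X/def2-TZVP and ωB97M-V/def2-TZVP; the acetyl member's shifts by +0.8 kcal/mol; that takes the difference from +1.2 kcal/mol to +1.7 kcal/mol: a change of 0.5 kcal/mol.

For this class the count runs over 397 pairs, which draw on 293 reactions: one reaction energy shifts by 0.9 kcal/mol and a pair's difference by 0.2 kcal/mol (median sizes); in eight pairs out of ten the difference changes by 0.5 kcal/mol at most; a lower member is named at M06-2X/def2-TZVP in 300 pairs; at ωB97M-V/def2-TZVP that member stays lower in 285, gives way in none, and the call is too close in 15; this pair is part of that count.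

Given a further pair from this class, the difference at M06-2X/def2-TZVP is kept as the estimate at ωB97M-V/def2-TZVP, with 0.5 kcal/mol either way covering eight cases out of ten; of the 300 ranked pairs the ranking survives in 285; the 0.2 kcal/mol of a difference compares with 0.9 kcal/mol for a reaction energy on its own: at least double; agreement between the two settings is counted; the accuracy of either level is a separate matter.

For this pair the rule is off by 0.5 kcal/mol, a miss within the 0.5 kcal/mol that covers eight pairs in ten; at M06-2X/def2-TZVP as at ωB97M-V/def2-TZVP, the lower reaction energy belongs to the phenyl member.

How often such an estimate holds was counted on some computed cases of the class; for further cases it may hold less often.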